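On the drawing, `CC(C)/[CH:6]=[S+:2]/[O-:5].CS(=O)(=O)/[CH:4]=[CH:1]/C>>CC(C)[C@@H:6]1[S:2][O:5][C@H:4](S(C)(=O)=O)[C@H:1]1C`, C6 carries an isopropyl group and one hydrogen, and it is double-bonded to S2, which bears the positive charge and holds O5, the atom with the negative charge. In the other partner, C4 and C1 are joined by a double bond; C4 carries a methylsulfonyl group and one hydrogen, and C1 carries a methyl group and one hydrogen. On the right of the arrow, C6 is bonded to C1 and O5 to C4, so a ring of five atoms closes: C6, S2, O5, C4 and C1. Two bonds form, C6-C1 and O5-C4. C6-S2 drops to a single bond, and C1-C4 drops to a single bond.

As drawn, from left to right, this step is a 1,3-dipolar cycloaddition of a sulfine (a thiocarbonyl oxide) to an alkene.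

At the transition state of this step the reacting atoms form a ring of five atoms, and its shape is endo. For anyone planning this reaction, the questions are plain. How high is the climb from the two separated molecules to that saddle point? Which number is meant when somebody says "the barrier"? How far apart do the kinds of energy stand, how far the levels of theory, and what does a solvent do to the figure?

What follows is electronic energy at ωB97M-V/def2-TZVP on geometries from B3LYP-D3(BJ)/def2-SVP in the gas phase wherever nothing else is named, with each barrier counted from the separated molecules. The calculation gives an 18.9 kcal/mol barrier in electronic energy above the separated molecules at ωB97M-V/def2-TZVP//B3LYP-D3(BJ)/def2-SVP in the gas phase.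

That is the bare electronic energy, the bottom rung of a ladder of kinds. With zero-point energy included, the figure is a 20.5 kcal/mol barrier in electronic energy with zero-point energy above the separated molecules at ωB97M-V/def2-TZVP//B3LYP-D3(BJ)/def2-SVP in the gas phase. The enthalpy version is a 19.8 kcal/mol barrier in enthalpy above the separated molecules at ωB97M-V/def2-TZVP//B3LYP-D3(BJ)/def2-SVP in the gas phase. Free energy, taken harmonically, brings a 34.6 kcal/mol barrier in free energy (harmonic, 1 atm) above the separated molecules at ωB97M-V/def2-TZVP//B3LYP-D3(BJ)/def2-SVP in the gas phase.

The treatment of low modes after Grimme gives each vibration an entropy between that of a harmonic oscillator and that of a free rotor, the closer to the rotor the softer the vibration, while zero-point energy and enthalpy stay harmonic. With that treatment the saddle point stands at a 35.3 kcal/mol barrier in free energy (low modes after Grimme, 1 atm) above the separated molecules at ωB97M-V/def2-TZVP//B3LYP-D3(BJ)/def2-SVP in the gas phase. The choice of standard state leaves two figures for the same saddle point: a 32.7 kcal/mol barrier in free energy (harmonic, 1 M) above the separated molecules at ωB97M-V/def2-TZVP//B3LYP-D3(BJ)/def2-SVP in the gas phase and a 33.4 kcal/mol barrier in free energy (low modes after Grimme, 1 M) above the separated molecules at ωB97M-V/def2-TZVP//B3LYP-D3(BJ)/def2-SVP in the gas phase.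

Now the method itself, on the same geometries. The barrier in electronic energy above the separated molecules in the gas phase, always with the saddle point and the minima on both sides as optimised at B3LYP-D3(BJ)/def2-SVP, comes to 4.3 kcal/mol at B3LYP-D3(BJ)/def2-SVP, 6.3 kcal/mol at B3LYP-D3(BJ)/6-31G(d), 4.4 kcal/mol at PBE0-D3(BJ)/def2-SVP, 15.7 kcal/mol at PBE0-D3(BJ)/def2-TZVP and 18.9 kcal/mol at ωB97M-V/def2-TZVP. Each of these can be set against the level that produced the geometry. Start with another basis set on the same functional: in electronic energy in the gas phase, the change from B3LYP-D3(BJ)/def2-SVP to B3LYP-D3(BJ)/6-31G(d)//B3LYP-D3(BJ)/def2-SVP raises the barrier, counted from the separated molecules, by 2.0 kcal/mol. On switching the functional, in electronic energy in the gas phase, the change from B3LYP-D3(BJ)/def2-SVP to PBE0-D3(BJ)/def2-SVP//B3LYP-D3(BJ)/def2-SVP moves the barrier, counted from the separated molecules, by 0.1 kcal/mol, which counts as about the same. Staying with that functional and taking its other basis set, in electronic energy in the gas phase, the change from B3LYP-D3(BJ)/def2-SVP to PBE0-D3(BJ)/def2-TZVP//B3LYP-D3(BJ)/def2-SVP raises the barrier, counted from the separated molecules, by 11.4 kcal/mol.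

Solvent comes last, in four versions, two for each of two solvents. For the first solvent, going from the gas phase to a conductor-like polarizable continuum model of acetonitrile at B3LYP-D3(BJ)/def2-SVP, in electronic energy, raises the barrier, counted from the separated molecules, by 4.4 kcal/mol, and going from the gas phase to the SMD (solvation model based on density) continuum model of acetonitrile at B3LYP-D3(BJ)/def2-SVP, in electronic energy, raises the barrier, counted from the separated molecules, by 4.1 kcal/mol. For the second solvent, going from the gas phase to a conductor-like polarizable continuum model of toluene at B3LYP-D3(BJ)/def2-SVP, in electronic energy, raises the barrier, counted from the separated molecules, by 2.3 kcal/mol, and going from the gas phase to the SMD (solvation model based on density) continuum model of toluene at B3LYP-D3(BJ)/def2-SVP, in electronic energy, raises the barrier, counted from the separated molecules, by 2.9 kcal/mol.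

That leaves the other end of the path, the ring as drawn. The step shows a -35.2 kcal/mol reaction energy in electronic energy between the minima at the two ends of the path at B3LYP-D3(BJ)/def2-SVP in the gas phase. It also shows a -28.0 kcal/mol reaction energy in electronic energy between the minima at the two ends of the path at ωB97M-V/def2-TZVP//B3LYP-D3(BJ)/def2-SVP in the gas phase.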